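In the step `C/[N:1]=[N+:3](\C)[N-:5]c1ccc(Br)cc1.[CH:9]#[CH:6]>>C[N:1]1[N:3](C)[N:5](c2ccc(Br)cc2)[CH:6]=[CH:9]1`, two bonds have to be made, N1-C9 and N5-C6, and the drawing shows none that is broken outright. The step drawn here, read from left to right, is a 1,3-dipolar cycloaddition of an azimine to an alkyne.

Read from the left, the three-nitrogen chain of `C/[N:1]=[N+:3](\C)[N-:5]c1ccc(Br)cc1` runs N1, N3, N5. N1 carries a methyl group and is drawn double-bonded to N3; N3 carries the second methyl group and the formal positive charge; N5 carries the bromophenyl group and the formal negative charge. The partner `[CH:9]#[CH:6]` offers two carbons, C9 and C6, each with one hydrogen, joined by a triple bond. C9 is to bond to N1 and C6 to N5, so the two ends of the chain are tied across the alkyne and a five-membered ring closes, made up of N1, N3, N5, C6 and C9. Each nitrogen of the chain bears one substituent and each carbon bears its hydrogen, so the ring of `C[N:1]1[CH:9]=[CH:6][N:5](c2ccc(Br)cc2)[N:3]1C` carries three groups on nitrogen and two hydrogens on carbon. The drawn ring keeps a double bond between C6 and C9, where the alkyne had a triple one, and N1-N3 drops to a single bond. N3-N5 is drawn single on both sides of the arrow. All three ring nitrogens are drawn neutral.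

The drawing leaves three matters open: the distances along the way, the height of the barrier and the place of the transition state. In what comes, energies are given in electronic energy at B3LYP-D3(BJ)/def2-SVP in the gas phase, unless something else is named, and a barrier is counted from the complex of the two partners. Throughout, by bond order is meant the Wiberg bond order in the IAO basis, by charge the IAO charge.

The atoms to watch are N1 and C9, and N5 and C6. 4% into the stretch of the path in which the bonds change, the electronic energy at B3LYP-D3(BJ)/def2-SVP in the gas phase stands at 8.8 kcal/mol above the complex of the two partners; N1-C9 is 2.47 Å long (bond order 0.08), N5-C6 is 2.61 Å long (0.06).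

Where does the transition state lie? The transition state lies at 39% of the stretch of the path in which the bonds change. Judged by how far the bond changes have come, the transition state is early.

How high does the path climb to reach it? The calculation gives a barrier of 17.7 kcal/mol in electronic energy above the complex of the two partners at B3LYP-D3(BJ)/def2-SVP in the gas phase. Beside it stands a barrier of 19.9 kcal/mol in electronic energy above the complex of the two partners at ωB97M-V/def2-TZVP//B3LYP-D3(BJ)/def2-SVP in the gas phase. The path runs in one stage.

Return to N1-C9 and N5-C6. 77% into the stretch of the path in which the bonds change, the electronic energy at B3LYP-D3(BJ)/def2-SVP in the gas phase stands at 10.2 kcal/mol below the complex of the two partners; N1-C9 is 1.58 Å long (bond order 0.95), N5-C6 is 1.86 Å long (0.75). At 77% of that stretch the path is not yet at its end: the energy there lies 35.2 kcal/mol above the minimum at the product end of the path. Over the step as drawn, the calculation finds a reaction energy of -45.4 kcal/mol in electronic energy between the minima at the two ends of the path at B3LYP-D3(BJ)/def2-SVP in the gas phase.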